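The question is where the transition state of the step below lies, how high its barrier stands, and how the energy runs from the reactant end of the path to the product end.

The step, read from the reactant end of the path, is `COC[N+:6](=[CH2:4])[CH-:7]/[CH:8]=[C:2](/C)[CH3:5]>>COC[N:6]([CH3:4])/[CH:7]=[CH:8]\[C:2](C)=[CH2:5]`. The step drawn here, read from left to right, is a [1,6] shift of hydrogen from a methyl group, cis to the dipole on the far carbon of the vinyl group, to the methylene end of a vinyl azomethine ylide, giving an N-methyl-1-aminodiene.

At the reactant end, N6 bears the positive formal charge and is joined by a double bond to the methylene carbon C4, while C7 bears the negative formal charge. C7 is joined to C8, and C8 is joined by a double bond to C2. C2 carries two methyl groups, and C5 is the one that holds H5. N6 also carries a methoxymethyl group, which takes no part in the drawn changes, and neither does the second methyl group on C2.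

H5 stands at one end of the six-atom chain C5, C2, C8, C7, N6, C4 and is drawn arriving at the other end. H5-C5 breaks and H5-C4 forms. The drawing moves the double bonds as well: N6-C4 drops to a single bond, C8-C7 rises to a double bond, C2-C8 drops to a single bond, and C5-C2 rises to a double bond. On the right of the arrow, C4 is a methyl group on N6, N6 bears no formal charge, and the four carbons C7, C8, C2 and C5 make up the diene.

Unless the sentence names something else, read every energy as electronic energy at B3LYP-D3(BJ)/def2-SVP in the gas phase and every barrier as measured from the minimum at the reactant end of the path. The bond orders are of Wiberg's kind, in the IAO basis.

The atoms to look at are H5 and its two carbons, C5 and C4: once 4% of the stretch of the path in which the bonds change lies behind, the electronic energy at B3LYP-D3(BJ)/def2-SVP in the gas phase has come to 0.9 kcal/mol above the minimum at the reactant end of the path; H5-C4 measures 1.93 Å (bond order 0.11), H5-C5 measures 1.13 Å (0.84).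

Where does the transition state lie? The transition state lies at 41% of the stretch of the path in which the bonds change.

How high does it stand? The calculation finds a 3.3 kcal/mol barrier in electronic energy above the minimum at the reactant end of the path at B3LYP-D3(BJ)/def2-SVP in the gas phase. Beside it stands a 6.0 kcal/mol barrier in electronic energy above the minimum at the reactant end of the path at ωB97M-V/def2-TZVP//B3LYP-D3(BJ)/def2-SVP in the gas phase.

How far have the two bonds at H5 changed at the transition state? At the transition state the two forming and breaking bonds stand, on average, at 33% of their change in bond order; under 40% counts as early and over 60% as late, so it is early; the per cent of the stretch measures something else, the place on the way. Along the path the bonds change in one stage.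

The atoms to look at next are again H5, C4 and C5: once 77% of the stretch of the path in which the bonds change lies behind, the electronic energy at B3LYP-D3(BJ)/def2-SVP in the gas phase has come to 12.3 kcal/mol below the minimum at the reactant end of the path; H5-C4 measures 1.12 Å (bond order 0.84), H5-C5 measures 1.77 Å (0.11).

At 77% of that stretch the path is not yet at its end: the energy there lies 12.1 kcal/mol above the minimum at the product end of the path. For the whole step, the calculation gives a -24.4 kcal/mol reaction energy in electronic energy between the minima at the two ends of the path at B3LYP-D3(BJ)/def2-SVP in the gas phase.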